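In `Br[c:2]1o[cH:3][cH:9][cH:7]1.c1coc(C[CH:5]=[O:8])c1>>Br[C@:2]12O[C@H:3]([CH:9]=[CH:7]1)[O:8][C@H:5]2Cc1ccco1`, a bromine atom sits on C2 of the furan ring, one of the two carbons bonded to the ring oxygen, while the other such carbon, C3, carries hydrogen. The aldehyde carbon C5 carries hydrogen and a methylene group that links it to a second furan ring, and O8 is the aldehyde oxygen. As drawn, from left to right, this step is a hetero-Diels-Alder reaction of a diene with a heterodienophile. The new bonds are C2-C5 and C3-O8. C5-O8, C2-C7 and C9-C3 each drop to a single bond, and C7-C9 rises to a double bond. The reacting atoms form a ring of six atoms at the exo transition state.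

The forecaster reasoned that the furan would be a reluctant partner, since the stabilisation of its ring would have to be surrendered. A plain alkyl aldehyde was thought to be a poor partner for the furan in polarity and to push the barrier up. The bromine on C2 was thought to hinder the bond to C5 and to add slightly to the barrier. The two new sigma bonds were expected to outweigh the lost stabilisation by a slight margin.

How high is the saddle point? Unless something else is named, an energy here is an electronic energy at ωB97M-V/def2-TZVP on geometries from B3LYP-D3(BJ)/def2-SVP in the gas phase and a barrier is counted from the separated molecules. For this step the calculation gives a barrier that comes to 24.4 kcal/mol in electronic energy above the separated molecules at ωB97M-V/def2-TZVP//B3LYP-D3(BJ)/def2-SVP in the gas phase. The blind forecast of 29.0 kcal/mol for the barrier in electronic energy above the separated molecules at ωB97M-V/def2-TZVP//B3LYP-D3(BJ)/def2-SVP in the gas phase came out 4.6 kcal/mol too high.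

Zero-point energy enters next and brings a barrier that comes to 25.9 kcal/mol in electronic energy with zero-point energy above the separated molecules at ωB97M-V/def2-TZVP//B3LYP-D3(BJ)/def2-SVP in the gas phase. The enthalpy of activation is the enthalpy of the saddle point minus that of the separated molecules: the electronic energy plus the zero-point, thermal and pressure-volume terms. This step has a barrier that comes to 25.3 kcal/mol in enthalpy above the separated molecules at ωB97M-V/def2-TZVP//B3LYP-D3(BJ)/def2-SVP in the gas phase. Passing to free energy yields a barrier that comes to 38.6 kcal/mol in free energy (harmonic, 1 atm) above the separated molecules at ωB97M-V/def2-TZVP//B3LYP-D3(BJ)/def2-SVP in the gas phase. A separate treatment of the low modes brings a barrier that comes to 39.8 kcal/mol in free energy (low modes after Grimme, 1 atm) above the separated molecules at ωB97M-V/def2-TZVP//B3LYP-D3(BJ)/def2-SVP in the gas phase. The molar standard state gives a barrier that comes to 36.7 kcal/mol in free energy (harmonic, 1 M) above the separated molecules at ωB97M-V/def2-TZVP//B3LYP-D3(BJ)/def2-SVP in the gas phase. With both changes in place, the step shows a barrier that comes to 37.9 kcal/mol in free energy (low modes after Grimme, 1 M) above the separated molecules at ωB97M-V/def2-TZVP//B3LYP-D3(BJ)/def2-SVP in the gas phase.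

The same geometries also serve for other levels of theory. Level after level on the same structures (the saddle point and the minima on both sides, from B3LYP-D3(BJ)/def2-SVP), the barrier in electronic energy above the separated molecules in the gas phase reads 23.5 kcal/mol at B3LYP-D3(BJ)/def2-SVP, 21.8 kcal/mol at B3LYP-D3(BJ)/6-31G(d), 25.9 kcal/mol at M06-2X/def2-TZVP, 20.3 kcal/mol at PBE0-D3(BJ)/def2-SVP and 24.4 kcal/mol at ωB97M-V/def2-TZVP. Each of the other levels can be set against the level of the geometry. In electronic energy in the gas phase, the change from B3LYP-D3(BJ)/def2-SVP to B3LYP-D3(BJ)/6-31G(d)//B3LYP-D3(BJ)/def2-SVP lowers the barrier, counted from the separated molecules, by 1.7 kcal/mol. In electronic energy in the gas phase, the change from B3LYP-D3(BJ)/def2-SVP to M06-2X/def2-TZVP//B3LYP-D3(BJ)/def2-SVP raises the barrier, counted from the separated molecules, by 2.4 kcal/mol. In electronic energy in the gas phase, the change from B3LYP-D3(BJ)/def2-SVP to PBE0-D3(BJ)/def2-SVP//B3LYP-D3(BJ)/def2-SVP lowers the barrier, counted from the separated molecules, by 3.2 kcal/mol.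

The step ends with a reaction energy of -2.2 kcal/mol in electronic energy between the separate, relaxed molecules of the two sides at ωB97M-V/def2-TZVP//B3LYP-D3(BJ)/def2-SVP in the gas phase. The blind forecast of -4.0 kcal/mol for the reaction energy in electronic energy between the separate, relaxed molecules of the two sides at ωB97M-V/def2-TZVP//B3LYP-D3(BJ)/def2-SVP in the gas phase came out 1.8 kcal/mol too low, which counts as a hit. The path closes with a reaction energy of 2.4 kcal/mol in electronic energy between the minima at the two ends of the path at ωB97M-V/def2-TZVP//B3LYP-D3(BJ)/def2-SVP in the gas phase. The step also carries a reaction energy of 8.9 kcal/mol in electronic energy between the minima at the two ends of the path at B3LYP-D3(BJ)/def2-SVP in the gas phase.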